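Student: When these two molecules meet, what happens to their bonds, and how high is the barrier on the way?

Tutor: Let us take it slowly, and start at the reactant end of the path, with the two molecules exactly as they are drawn. Here is the reaction: `Fc1ccc([C:1]#[N+:2][CH2-:3])cc1.FC(F)(F)[C:7]#[N:9]>>Fc1ccc([C:1]2=[N:2][CH2:3][N:9]=[C:7]2C(F)(F)F)cc1`.

The step drawn here, read from left to right, is a 1,3-dipolar cycloaddition of a nitrile ylide to a nitrile.

Read the left side atom by atom. In the ylide, C1 carries the fluorinated benzene ring and is joined by a triple bond to N2, which bears a positive formal charge. N2 in turn is joined by a single bond to C3, a methylene end with a negative formal charge. In the nitrile, C7 carries the trifluoromethyl group and is joined to N9 by a triple bond.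

Now read the right side. C1 is bonded to C7 and C3 is bonded to N9, so the two new bonds are C1-C7 and C3-N9. Two bonds form, and none is drawn as breaking. The product as drawn holds a five-membered ring. C1, N2, C3, N9 and C7 are its members. C1-N2 and C7-N9 are each drawn triple on the left and double on the right. The fluorinated ring stays on C1, and the trifluoromethyl group stays on C7.

Before we walk along the path, here are the terms we will use: energies are given in electronic energy at B3LYP-D3(BJ)/def2-SVP in the gas phase, unless something else is named, and a barrier is counted from the complex of the two partners. Bond orders are Wiberg bond orders in the IAO basis.

Now we follow the path from the reactant end toward the product end. Where does the transition state lie? The transition state comes at 30% of the stretch of the path in which the bonds change. How high does it stand? The climb comes out as a barrier in electronic energy above the complex of the two partners at B3LYP-D3(BJ)/def2-SVP in the gas phase that comes to 2.2 kcal/mol. Beside it stands a barrier in electronic energy above the complex of the two partners at ωB97M-V/def2-TZVP//B3LYP-D3(BJ)/def2-SVP in the gas phase that comes to 3.6 kcal/mol. How far have the two forming bonds changed at the transition state? The two forming bonds have made 18% of their change in bond order at the transition state, on average: by that measure (under 40% early, over 60% late) it is early; where it lies on the way, in per cent of the stretch, is another measure. Along the path the bonds change in one stage.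

Go on along the path and look at C1-C7 and C3-N9: at 48% of the stretch of the path in which the bonds change the electronic energy at B3LYP-D3(BJ)/def2-SVP in the gas phase is 0.1 kcal/mol below the complex of the two partners, with C1-C7 at 2.08 Å (bond order 0.45), C3-N9 at 2.27 Å (0.34). Keep your eye on the same atoms, C1 and C7, C3 and N9: at 98% of that stretch the energy is -50.7 kcal/mol, with C1-C7 at 1.62 Å (bond order 0.96), C3-N9 at 1.51 Å (0.97).

At 98% of that stretch the path is not yet at its end: the energy there lies 11.9 kcal/mol above the minimum at the product end of the path. The calculation gives a reaction energy in electronic energy between the minima at the two ends of the path at B3LYP-D3(BJ)/def2-SVP in the gas phase that comes to -62.6 kcal/mol.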